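What does "the barrier" of the step `CN(C)C(=O)[C:4]1=[CH:5][C@@H:2]2[C:3](C)=[CH:1][C@H:6]1[C:10](=O)[O:11]2>>CN(C)C(=O)[c:4]1[cH:6][cH:1][c:3](C)[cH:2][cH:5]1.O=[C:10]=[O:11]` mean, and which numbers can be quoted for one and the same saddle point?

C6-C10 and C2-O11 are the two bonds that break, and no bond forms between atoms that were apart on the left. The six-membered carbon ring C1, C3, C2, C5, C4, C6 stays intact; it carries the methyl group on C3 and the dimethylamide group on C4. C6 and C2, the two bridgeheads, are linked across this ring by the bridge of C10 and O11. O11-C10 rises to a double bond, and C10 and O11 leave the molecule. C6-C1, C6-C4, C3-C2 and C2-C5 gain double-bond character, whereas C1-C3 and C4-C5 lose some of theirs. The step drawn here, read from left to right, is a retro-Diels-Alder loss of carbon dioxide from the bicyclic adduct of a 2-pyrone and an alkyne.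

Three questions stay open. How high is the saddle point, and from which starting point is that height counted? What happens to the number when the level of theory changes on the same geometries? And what happens when a continuum surrounds the molecule?

Throughout, energies are given in electronic energy at ωB97M-V/def2-TZVP//B3LYP-D3(BJ)/def2-SVP in the gas phase, unless something else is named, and a barrier is counted from the reactant at its lowest located minimum. The left side holds one molecule, so the count starts from that molecule and two separated partners play no part. The calculation finds a barrier in electronic energy above the reactant at its lowest located minimum at ωB97M-V/def2-TZVP//B3LYP-D3(BJ)/def2-SVP in the gas phase that comes to 20.1 kcal/mol. The minimum at the reactant end of the path is a starting point of its own, and from there the count yields a barrier in electronic energy above the minimum at the reactant end of the path at ωB97M-V/def2-TZVP//B3LYP-D3(BJ)/def2-SVP in the gas phase that comes to 20.1 kcal/mol.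

Now the level of theory. In the calculation, with the saddle point and the minima on both sides kept as optimised at B3LYP-D3(BJ)/def2-SVP, the barrier in electronic energy above the reactant at its lowest located minimum in the gas phase comes to 15.5 kcal/mol at B3LYP-D3(BJ)/def2-SVP, 14.7 kcal/mol at B3LYP-D3(BJ)/6-31G(d), 21.0 kcal/mol at M06-2X/6-311+G(d,p), 18.7 kcal/mol at ωB97X-D/def2-TZVP and 20.1 kcal/mol at ωB97M-V/def2-TZVP.

Each of these levels can then be held against the level of the geometry. Beginning with the level that shares its functional, set against B3LYP-D3(BJ)/def2-SVP, B3LYP-D3(BJ)/6-31G(d)//B3LYP-D3(BJ)/def2-SVP moves the barrier, counted from the reactant at its lowest located minimum, by 0.8 kcal/mol, which counts as about the same, both in electronic energy in the gas phase. The next comparison runs as follows: set against B3LYP-D3(BJ)/def2-SVP, M06-2X/6-311+G(d,p)//B3LYP-D3(BJ)/def2-SVP raises the barrier, counted from the reactant at its lowest located minimum, by 5.5 kcal/mol, both in electronic energy in the gas phase. The third comparison completes the set: set against B3LYP-D3(BJ)/def2-SVP, ωB97X-D/def2-TZVP//B3LYP-D3(BJ)/def2-SVP raises the barrier, counted from the reactant at its lowest located minimum, by 3.2 kcal/mol, both in electronic energy in the gas phase.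

The medium comes last, with two continuum models for each of two solvents. For the one solvent, going from the gas phase to a conductor-like polarizable continuum model of acetonitrile at B3LYP-D3(BJ)/def2-SVP, in electronic energy, lowers the barrier, counted from the reactant at its lowest located minimum, by 1.3 kcal/mol. With the second model of that solvent, going from the gas phase to the SMD (solvation model based on density) continuum model of acetonitrile at B3LYP-D3(BJ)/def2-SVP, in electronic energy, lowers the barrier, counted from the reactant at its lowest located minimum, by 1.2 kcal/mol. For the other solvent, going from the gas phase to a conductor-like polarizable continuum model of toluene at B3LYP-D3(BJ)/def2-SVP, in electronic energy, moves the barrier, counted from the reactant at its lowest located minimum, by 0.7 kcal/mol, which counts as about the same. With its second model, going from the gas phase to the SMD (solvation model based on density) continuum model of toluene at B3LYP-D3(BJ)/def2-SVP, in electronic energy, moves the barrier, counted from the reactant at its lowest located minimum, by 0.6 kcal/mol, which counts as about the same.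

Where does the step lead? On the right stand the closed ring of the arene and carbon dioxide. The step shows a reaction energy in electronic energy between the minima at the two ends of the path at B3LYP-D3(BJ)/def2-SVP in the gas phase that comes to -50.2 kcal/mol. It has a reaction energy in electronic energy between the minima at the two ends of the path at ωB97M-V/def2-TZVP//B3LYP-D3(BJ)/def2-SVP in the gas phase that comes to -45.3 kcal/mol.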